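`CO[C@@H:5]1[C:4](=O)[CH:9]=[C:6]1OC(F)(F)F`

Which bond has to break, and which bonds have to change their order, as you read this reaction from left to right? You are looking for C4-C5, C4-C9, C6-C5 and C9-C6 in `CO[C@@H:5]1[C:4](=O)[CH:9]=[C:6]1OC(F)(F)F>>CO/[CH:5]=[C:6](/OC(F)(F)F)[CH:9]=[C:4]=O`. The step drawn here, read from left to right, is an electrocyclic ring opening of a cyclobutenone to a vinylketene.

What do you have on the left? Walk round the four-membered ring of `CO[C@@H:5]1[C:4](=O)[CH:9]=[C:6]1OC(F)(F)F` and you pass C4, C5, C6 and C9. C4 is the ring's carbonyl carbon, with its oxygen doubly bonded. C5 carries one hydrogen and a methoxy group, and it is drawn as a stereocentre. C6 and C9 share the ring's double bond: C6 bears a trifluoromethoxy group, and C9 bears one hydrogen. The bond that has to go therefore joins the carbonyl carbon to the carbon with the methoxy group.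

Now, what changes? C4-C5 breaks. C9-C6 drops to a single bond. C6-C5 rises to a double bond, and C4-C9 rises to a double bond. Does any new bond join two atoms that were unbonded on the left? You will find none: each of these three order changes lies between atoms that are already neighbours.

What is new on the right? You now have the open chain `CO/[CH:5]=[C:6](\[CH:9]=[C:4]=O)OC(F)(F)F`, which ends in a ketene unit: C4 holds double bonds to C9 and to its oxygen. C5 is a vinylic carbon and its stereocentre is gone. As drawn, the methoxy group on C5 and the trifluoromethoxy group on C6 stand trans across the new double bond.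

Geometries from B3LYP-D3(BJ)/def2-SVP; on them electronic energies in the gas phase, barriers from the reactant at its lowest located minimum. -0.6 kcal/mol: by so much this step's barrier moves from B3LYP-D3(BJ)/def2-SVP, 29.6 kcal/mol, to B3LYP-D3(BJ)/def2-TZVP, 29.0 kcal/mol. Its class, 578 steps computed alike, has a median of -1.3 kcal/mol for that change, with eight of ten from -2.1 kcal/mol to -0.7 kcal/mol: this step lies over the upper end of that span. For a next step of this class computed alike: add the class's median to the barrier at B3LYP-D3(BJ)/def2-SVP and allow for 0.8 kcal/mol: so near the sum came to the barrier at B3LYP-D3(BJ)/def2-TZVP in eight of ten or more of these steps. On this step itself 29.6 kcal/mol with the median added gives 28.3 kcal/mol, 0.7 kcal/mol from the 29.0 kcal/mol at B3LYP-D3(BJ)/def2-TZVP: within that allowance.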